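Two bonds have to change in `O=CC[CH2:4][C:5]#[N:6]>>O=CC[CH2:4][N+:6]#[C-:5]`: C4-N6 forms and C4-C5 breaks. Sorted by what happens to the bonds, this step stands with steps that start from one molecule, from two public data sets, recomputed at one level, in which likewise a carbon-nitrogen bond forms and a carbon-carbon bond breaks. Of a structure only the changing bonds, and which of them have an atom in common, decide on membership; 10 non-hydrogen atoms is the largest member's size. The reactant is an open chain with an aldehyde group at one end and a cyano group at the other, and it contains no ring. Between these two groups stand two methylene carbons, and C4 is the one attached to the cyano group, so the aldehyde carbon lies two bonds away from C4. C4 carries two hydrogens, and its remaining neighbours are the second methylene carbon and C5. The cyano group consists of C5 and N6, linked by a triple bond; neither atom bears a hydrogen, and neither bears a formal charge. N6 is a terminal atom, bonded to C5 alone. C4 is the atom shared by the two changing bonds, while C5 and N6 stand at their other ends. The product is an isocyanide, with C4 now bonded to N6: N6 bears a formal positive charge and C5, now terminal and bonded to N6 alone, bears a formal negative charge. The two barriers are taken from the minimum at the reactant end of the path; one level serves throughout, B3LYP-D3(BJ)/def2-SVP in the gas phase, for geometries and harmonic frequencies too; in this class one molecule passes through the saddle point. Zero-point energy is what a molecule's vibrations keep at absolute zero; a barrier takes in its change from starting point to saddle point. This step's barrier: 64.3 kcal/mol in electronic energy, 62.4 kcal/mol with zero-point energy; the correction is -1.9 kcal/mol. -2.1 kcal/mol is the median correction over 250 of the class's steps, and -3.1 kcal/mol to -1.7 kcal/mol holds four in five of them; the step told here lies inside that range. A margin of 1.0 kcal/mol around the electronic barrier less 2.1 kcal/mol took in at least four in five of these steps: keep it for a further step. What the median correction gives here, 62.2 kcal/mol, misses the computed 62.4 kcal/mol by 0.2 kcal/mol: inside the margin.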